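A first look at `COC[C@]1(C)C[C@@H:7]2[CH:9]=[CH:1][C@H:4]1[N:3]=[N:8]2>>COC[C@]1(C)C[CH:7]=[CH:9][CH:1]=[CH:4]1.[N:8]#[N:3]` would settle on the bridge of two nitrogen atoms, and the forecaster expected that bridge to leave as dinitrogen. As drawn, from left to right, this step is a retro-Diels-Alder loss of dinitrogen from the bridged adduct of an azine and an alkene or allene. The reactant is a neutral six-membered carbon ring with one double bond, spanned across two opposite ring carbons by a nitrogen-nitrogen double bond. C7 carries N8, C4 carries N3, and C9 and C1 form the double bond between C7 and C4. On the other side of the ring, C7 is joined to a methylene group. That group leads to a quaternary carbon bearing a methyl group and a methoxymethyl group, and this carbon closes the ring at C4. Each of C7 and C4 keeps one hydrogen. Two bonds break as drawn, C7-N8 and N3-C4, and N8-N3 rises to a triple bond. C1-C9 drops to a single bond, while C7-C9 and C4-C1 rise to double bonds. The carbon ring stays whole and ends as a conjugated diene beside free dinitrogen.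

The forecaster reasoned that the stability of dinitrogen and the opening of the cage would make the step strongly favourable. It expected the entropy gained by releasing a small gas molecule to add to that drive. The forecaster reasoned that so favourable a step should have an early transition state. It expected the carbon-nitrogen bonds to need limited stretching before the system was committed to product, and it expected the growing diene conjugation to help the partly opened structure along. Both carbon-nitrogen distances at the transition state should stay short of the separations of a late, product-like geometry. The forecaster judged the saturated quaternary carbon to be electronically remote from the reacting atoms. It expected the two bonds to open nearly evenly, and it reasoned that N3-C4 should be the slightly longer, with loosening beside the quaternary centre coming a little sooner. The forecaster reasoned that the lone pairs of the azo nitrogens and some conjugation from the alkene should hold the barrier down.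

How far do the two carbon-nitrogen bonds stretch in the calculation? The reactant has C7-N8 at 1.52 Å at the reactant end of the path and N3-C4 at 1.52 Å. The optimised saddle point has C7-N8 at 1.82 Å at the transition state. The forecast of 1.98 Å for C7-N8 was 0.16 Å too long. The second breaking bond comes to N3-C4 at 1.82 Å. On the side of the quaternary carbon, the forecast of 2.03 Å for N3-C4 was 0.21 Å too long. C7-N8 at the transition state, 1.82 Å, and N3-C4, 1.82 Å, are about the same.

What do these stretched bonds retain? Turning to the bonding, bond orders are Wiberg bond orders in the IAO basis and charges are IAO charges, at B3LYP-D3(BJ)/def2-SVP. The saddle point has a C7-N8 bond order of 0.59 at the transition state and an N3-C4 bond order of 0.59. The nitrogen pair shows an N8-N3 bond order of 2.32. Within the carbon ring the same structure has a C7-C9 bond order of 1.25, a C4-C1 bond order of 1.25 and a C1-C9 bond order of 1.59. How far along the way to the products does this structure stand? On average the two breaking bonds stand at 36% of their change in bond order, and C7-N8 and N3-C4 are about equally far along at the transition state. The blind forecast that the transition state would be early holds: this is an early transition state. Along the path the bonds change in one stage, and along the path C7-N8 and N3-C4 change together. The saddle point carries a synchronicity of 1.00 at the transition state.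

How do the charges on the reacting atoms compare between reactant and saddle point? On the nitrogen side the calculation has N8 with a charge of -0.10 e at the reactant end of the path and N8 with a charge of -0.08 e at the transition state. On the carbon side there stand C7 with a charge of -0.05 e at the reactant end of the path and C7 with a charge of -0.07 e at the transition state.

How much energy does the step release, and how high is the climb? Here the level is PBE0-D3(BJ)/def2-SVP//B3LYP-D3(BJ)/def2-SVP in the gas phase, energies are told in free energy (harmonic, 1 atm) and a barrier is measured from the minimum at the reactant end of the path, save where something else is named. The step as drawn comes with a reaction energy that comes to -38.5 kcal/mol between the minima at the two ends of the path, in free energy (harmonic, 1 atm) at PBE0-D3(BJ)/def2-SVP//B3LYP-D3(BJ)/def2-SVP in the gas phase. For the climb itself, at B3LYP-D3(BJ)/def2-SVP, in electronic energy, the SMD (solvation model based on density) continuum model of toluene in place of the gas phase raises the barrier, counted from the reactant at its lowest located minimum, by 1.1 kcal/mol. Likewise, at B3LYP-D3(BJ)/def2-SVP, in electronic energy, the SMD (solvation model based on density) continuum model of acetonitrile in place of the gas phase raises the barrier, counted from the reactant at its lowest located minimum, by 2.3 kcal/mol. One set of structures, the saddle point and the minima on both sides as optimised at B3LYP-D3(BJ)/def2-SVP, gives a barrier in free energy (harmonic, 1 atm) above the minimum at the reactant end of the path in the gas phase of 4.4 kcal/mol at B3LYP-D3(BJ)/def2-SVP, 3.9 kcal/mol at B3LYP-D3(BJ)/6-31G(d), 6.5 kcal/mol at M06-2X/def2-TZVP, 8.0 kcal/mol at ωB97X-D/def2-TZVP and 7.9 kcal/mol at PBE0-D3(BJ)/def2-SVP. The blind forecast of 22.0 kcal/mol for the barrier in free energy (harmonic, 1 atm) above the minimum at the reactant end of the path at PBE0-D3(BJ)/def2-SVP//B3LYP-D3(BJ)/def2-SVP in the gas phase was 14.1 kcal/mol too high. On the same geometries the more reliable ωB97M-V/def2-TZVP puts this step's reaction energy about 12 kcal/mol lower than PBE0-D3(BJ)/def2-SVP does, which would make it about -50 kcal/mol in free energy.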